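`C/[N+:3]([O-:7])=[CH:1]/c1cccc(C#N)c1.N#CC[C:4]#[CH:8]`

Let us begin with what sits on the reacting atoms. C1 carries one hydrogen and a benzene ring with a cyano group at the meta position. N3 carries a methyl group and O7. On the other partner, C8 is the terminal alkyne carbon with its hydrogen, and C4 carries a cyanomethyl group. We write the step out in full: `C/[N+:3]([O-:7])=[CH:1]/c1cccc(C#N)c1.N#CC[C:4]#[CH:8]>>C[N:3]1[O:7][CH:8]=[C:4](CC#N)[C@H:1]1c1cccc(C#N)c1`. The step drawn here, read from left to right, is a 1,3-dipolar cycloaddition of a nitrone to an alkyne. We draw C1-C4 and O7-C8 as the two new bonds. The product as drawn holds a ring of five atoms.

How high should the climb be? From the structures one would expect the aryl group on C1 to stabilise the dipole somewhat and to raise the barrier slightly. The forecaster reasoned that the cyanomethyl group would activate the alkyne only weakly. Bending a linear carbon should add to the cost. The overall energy should gain from trading the triple bond and the nitrone pi system for two sigma bonds and one ring double bond. The forecaster expected lost conjugation between nitrone and aryl ring and the weak nitrogen-oxygen bond to give some of that gain back.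

Before we write any number on the board, we agree that unless the sentence names something else, read every energy as electronic energy at ωB97M-V/def2-TZVP on geometries from B3LYP-D3(BJ)/def2-SVP in the gas phase and every barrier as measured from the separated molecules. For our saddle point, the calculation gives a 12.6 kcal/mol barrier above the separated molecules, in electronic energy at ωB97M-V/def2-TZVP//B3LYP-D3(BJ)/def2-SVP in the gas phase. The blind forecast of 22.0 kcal/mol for the barrier in electronic energy above the separated molecules at ωB97M-V/def2-TZVP//B3LYP-D3(BJ)/def2-SVP in the gas phase lies 9.4 kcal/mol over the calculated value.

Now, where do we start counting? The two partners can also sit in a complex, and from that minimum we have a 21.4 kcal/mol barrier above the complex of the two partners, in electronic energy at ωB97M-V/def2-TZVP//B3LYP-D3(BJ)/def2-SVP in the gas phase. How far apart do the two zeros lie on the method of the geometries? Counted from the complex of the two partners the barrier in electronic energy at B3LYP-D3(BJ)/def2-SVP in the gas phase is 10.8 kcal/mol higher than counted from the separated molecules. The depth of the complex is no sharp number here: in a double-zeta basis close partners borrow each other's basis functions, and that lowers both the complex and the transition state by a few kcal/mol against the separated molecules.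

Next we keep those same structures and change only the method. Set side by side, with the saddle point and the minima on both sides kept as optimised at B3LYP-D3(BJ)/def2-SVP, the barrier in electronic energy above the separated molecules in the gas phase comes to 8.2 kcal/mol at B3LYP-D3(BJ)/def2-SVP, 17.6 kcal/mol at B3LYP/6-31G(d), 13.7 kcal/mol at ωB97X-D/6-311+G(d,p), 10.4 kcal/mol at ωB97X-D/def2-SVP and 12.6 kcal/mol at ωB97M-V/def2-TZVP. Each of the other methods can be read as a shift from the first value in that row. Going from B3LYP-D3(BJ)/def2-SVP to ωB97X-D/def2-SVP//B3LYP-D3(BJ)/def2-SVP, in electronic energy in the gas phase, raises the barrier, counted from the separated molecules, by 2.2 kcal/mol. Likewise, going from B3LYP-D3(BJ)/def2-SVP to ωB97X-D/6-311+G(d,p)//B3LYP-D3(BJ)/def2-SVP, in electronic energy in the gas phase, raises the barrier, counted from the separated molecules, by 5.5 kcal/mol. And going from B3LYP-D3(BJ)/def2-SVP to B3LYP/6-31G(d)//B3LYP-D3(BJ)/def2-SVP, in electronic energy in the gas phase, raises the barrier, counted from the separated molecules, by 9.4 kcal/mol.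

Two continuum models of each of two solvents come last. For the first solvent, going from the gas phase to a conductor-like polarizable continuum model of toluene at B3LYP-D3(BJ)/def2-SVP, in electronic energy, raises the barrier, counted from the separated molecules, by 2.7 kcal/mol, and going from the gas phase to the SMD (solvation model based on density) continuum model of toluene at B3LYP-D3(BJ)/def2-SVP, in electronic energy, raises the barrier, counted from the separated molecules, by 3.0 kcal/mol. For the second solvent, going from the gas phase to a conductor-like polarizable continuum model of acetonitrile at B3LYP-D3(BJ)/def2-SVP, in electronic energy, raises the barrier, counted from the separated molecules, by 5.1 kcal/mol, and going from the gas phase to the SMD (solvation model based on density) continuum model of acetonitrile at B3LYP-D3(BJ)/def2-SVP, in electronic energy, raises the barrier, counted from the separated molecules, by 4.9 kcal/mol.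

Where does the step lead? The path ends with a reaction energy that comes to -37.1 kcal/mol between the minima at the two ends of the path, in electronic energy at B3LYP-D3(BJ)/def2-SVP in the gas phase. Our reference method has a reaction energy that comes to -40.8 kcal/mol between the minima at the two ends of the path, in electronic energy at ωB97M-V/def2-TZVP//B3LYP-D3(BJ)/def2-SVP in the gas phase. The two sides have a reaction energy that comes to -50.1 kcal/mol between the separate, relaxed molecules of the two sides, in electronic energy at ωB97M-V/def2-TZVP//B3LYP-D3(BJ)/def2-SVP in the gas phase. On the overall energy, the blind forecast of -35.0 kcal/mol for the reaction energy in electronic energy between the separate, relaxed molecules of the two sides at ωB97M-V/def2-TZVP//B3LYP-D3(BJ)/def2-SVP in the gas phase lies 15.1 kcal/mol over the calculated value.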